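Take this step, `CO[C:8](/[CH:3]=[CH:4]/COC[CH:1]=[CH2:6])=[CH2:7]>>CO[C:8]1=[CH:3][C@@H:4]2COC[C@@H:1]2[CH2:6][CH2:7]1`, and start with the bonds that have to be made: C4-C1 and C7-C6 are the two new bonds. In the drawing, C1-C6 drops to a single bond, C4-C3 drops to a single bond and C8-C7 drops to a single bond, while C3-C8 rises to a double bond. The product holds a six-membered ring of carbons fused to a five-membered ring with one oxygen in it. As drawn, from left to right, this step is an intramolecular Diels-Alder reaction. The saddle point between the two ends has a cis ring fusion.

So what do you want to know? How high is the barrier? And when somebody quotes "the barrier" of this one saddle point, which number do they mean?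

You need a convention before any number: the level is ωB97M-V/def2-TZVP//B3LYP-D3(BJ)/def2-SVP in the gas phase, the energies are given in electronic energy and a barrier is counted from the reactant at its lowest located minimum, unless something else is named. On that footing the calculation finds a barrier that comes to 29.3 kcal/mol above the reactant at its lowest located minimum, in electronic energy at ωB97M-V/def2-TZVP//B3LYP-D3(BJ)/def2-SVP in the gas phase.

What happens when you change the kind of energy? Start from the bare electronic energy and walk along. With zero-point energy you get a barrier that comes to 29.8 kcal/mol above the reactant at its lowest located minimum, in electronic energy with zero-point energy at ωB97M-V/def2-TZVP//B3LYP-D3(BJ)/def2-SVP in the gas phase. Enthalpy gives a barrier that comes to 28.6 kcal/mol above the reactant at its lowest located minimum, in enthalpy at ωB97M-V/def2-TZVP//B3LYP-D3(BJ)/def2-SVP in the gas phase. What is the free energy of activation? It is the reversible work of carrying the molecules up to the saddle point at fixed temperature and pressure. Which free energy, though? With harmonic modes you have a barrier that comes to 32.7 kcal/mol above the reactant at its lowest located minimum, in free energy (harmonic, 1 atm) at ωB97M-V/def2-TZVP//B3LYP-D3(BJ)/def2-SVP in the gas phase. Treat the low modes after Grimme and you have a barrier that comes to 31.7 kcal/mol above the reactant at its lowest located minimum, in free energy (low modes after Grimme, 1 atm) at ωB97M-V/def2-TZVP//B3LYP-D3(BJ)/def2-SVP in the gas phase. What about the standard state? The harmonic treatment at the other standard state gives a barrier that comes to 32.7 kcal/mol above the reactant at its lowest located minimum, in free energy (harmonic, 1 M) at ωB97M-V/def2-TZVP//B3LYP-D3(BJ)/def2-SVP in the gas phase. The low-mode treatment there gives a barrier that comes to 31.7 kcal/mol above the reactant at its lowest located minimum, in free energy (low modes after Grimme, 1 M) at ωB97M-V/def2-TZVP//B3LYP-D3(BJ)/def2-SVP in the gas phase. You can take the same walk at the level of the geometries, where going from electronic energy to free energy (low modes after Grimme, 1 M) at B3LYP-D3(BJ)/def2-SVP in the gas phase raises the barrier, counted from the reactant at its lowest located minimum, by 2.4 kcal/mol.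

Now keep the geometries and swap the method. What does each level give? On the geometries optimised at B3LYP-D3(BJ)/def2-SVP, the saddle point's and those of the minima on both sides, the barrier in electronic energy above the reactant at its lowest located minimum in the gas phase comes to 24.0 kcal/mol at B3LYP-D3(BJ)/def2-SVP, 28.5 kcal/mol at B3LYP/6-31G(d), 23.4 kcal/mol at B3LYP-D3(BJ)/6-31G(d), 26.1 kcal/mol at M06-2X/6-31G(d) and 29.3 kcal/mol at ωB97M-V/def2-TZVP. How far does each stand from the geometry's own level? Here, going from B3LYP-D3(BJ)/def2-SVP to B3LYP/6-31G(d)//B3LYP-D3(BJ)/def2-SVP, in electronic energy in the gas phase, raises the barrier, counted from the reactant at its lowest located minimum, by 4.5 kcal/mol. Next, going from B3LYP-D3(BJ)/def2-SVP to B3LYP-D3(BJ)/6-31G(d)//B3LYP-D3(BJ)/def2-SVP, in electronic energy in the gas phase, moves the barrier, counted from the reactant at its lowest located minimum, by 0.6 kcal/mol: the two values count as about the same. And then, going from B3LYP-D3(BJ)/def2-SVP to M06-2X/6-31G(d)//B3LYP-D3(BJ)/def2-SVP, in electronic energy in the gas phase, raises the barrier, counted from the reactant at its lowest located minimum, by 2.1 kcal/mol.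

What about a continuum around the molecule? Take acetonitrile, where at B3LYP-D3(BJ)/def2-SVP, in electronic energy, a conductor-like polarizable continuum model of acetonitrile in place of the gas phase moves the barrier, counted from the reactant at its lowest located minimum, by 0.2 kcal/mol: the two values count as about the same. With the second model, at B3LYP-D3(BJ)/def2-SVP, in electronic energy, the SMD (solvation model based on density) continuum model of acetonitrile in place of the gas phase moves the barrier, counted from the reactant at its lowest located minimum, by 0.5 kcal/mol: the two values count as about the same. Toluene comes next, and at B3LYP-D3(BJ)/def2-SVP, in electronic energy, a conductor-like polarizable continuum model of toluene in place of the gas phase moves the barrier, counted from the reactant at its lowest located minimum, by 0.1 kcal/mol: the two values count as about the same. With its second model, at B3LYP-D3(BJ)/def2-SVP, in electronic energy, the SMD (solvation model based on density) continuum model of toluene in place of the gas phase moves the barrier, counted from the reactant at its lowest located minimum, by 0.4 kcal/mol: the two values count as about the same.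

And where does the step lead? The path shows a reaction energy that comes to -36.7 kcal/mol between the minima at the two ends of the path, in electronic energy at B3LYP-D3(BJ)/def2-SVP in the gas phase. It also shows a reaction energy that comes to -39.0 kcal/mol between the minima at the two ends of the path, in electronic energy at ωB97M-V/def2-TZVP//B3LYP-D3(BJ)/def2-SVP in the gas phase.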